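For the bonds that have to be made and broken, I start from the labelled reaction: `[Cl:8][C:2][Cl:6].CC(C)(c1ccc(Cl)cc1)[C:5]#[CH:3]>>CC(C)(c1ccc(Cl)cc1)[C:5]1=[CH:3][C@:2]1([Cl:8])[Cl:6]`. The step drawn here, read from left to right, is an addition of a singlet carbene to an alkyne (a cyclopropene forms).

Two bonds have to be made, C2-C3 and C2-C5, and both of them end on the same carbon, C2. No bond on the drawing breaks. The drawn change inside the alkyne is at C3-C5, a triple bond that drops to a double bond.

The carbene is `[Cl:8][C:2][Cl:6]`, dichlorocarbene: three atoms in all, with C2 carrying Cl8 and Cl6 and no other substituent. The alkyne is `[CH:3]#[C:5]C(C)(C)c1ccc(Cl)cc1`. It is a terminal alkyne: C3 is the end carbon and bears one hydrogen, and C5 is the inner carbon. C5 is attached to a carbon that bears no hydrogen. That carbon carries two methyl groups and a benzene ring, and the ring has a chlorine para to the point of attachment. The labels stop at C5: this side chain and its ring chlorine are drawn unchanged on both sides of the arrow.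

In the product, `CC(C)([C:5]1=[CH:3][C:2]1([Cl:8])[Cl:6])c1ccc(Cl)cc1`, the new feature is a three-membered ring of C2, C3 and C5. C2 is now a ring carbon bearing both Cl8 and Cl6, C3 keeps its hydrogen, C5 keeps the side chain, and the ring holds the double bond between C3 and C5.

Geometries from B3LYP-D3(BJ)/def2-SVP; on them electronic energies in the gas phase, barriers from the complex of the two partners. At B3LYP-D3(BJ)/def2-SVP the saddle point lies 3.5 kcal/mol below the separated molecules and above the complex to which they first bind, 7.1 kcal/mol below them: the barriers here count from that complex. Keep basis-set superposition in mind: with a double-zeta basis, partners that sit close use each other's basis functions, so the complex and the saddle point both come out a few kcal/mol too low relative to the separated molecules. Between B3LYP-D3(BJ)/def2-SVP and ωB97M-V/def2-TZVP this step's barrier moves by +3.5 kcal/mol: from 3.6 kcal/mol to 7.1 kcal/mol. Its class, 111 steps computed alike, has a median of +3.5 kcal/mol for that change, with eight of ten from +2.4 kcal/mol to +5.5 kcal/mol: this step lies inside that span. Add the class's median to a barrier at B3LYP-D3(BJ)/def2-SVP: in eight of ten or more of these steps the sum lay within 2.0 kcal/mol of the barrier at ωB97M-V/def2-TZVP; on a next step of the class allow for as much. For this step the sum is 7.1 kcal/mol and the barrier at ωB97M-V/def2-TZVP 7.1 kcal/mol: 0.0 kcal/mol apart, within the allowance; without the median added the miss is 3.5 kcal/mol; this step is one of the 111 steps counted.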